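Let us stand at the reactant end of the path, where every bond is still as drawn, and read the structures before anything else. Here is the whole reaction in front of you: `CC[S-:2].CC(C)C[S@@+:4](C)[CH3:7]>>CC[S:2][CH3:7].CC(C)C[S:4]C`. The step drawn here, read from left to right, is a bimolecular nucleophilic substitution at an onium salt by an anion.

Start on the left. The partner `CC[S-:2]` is short: an ethyl group on S2, and S2 wears the minus sign. You can see that S2 has one carbon neighbour there. Now the other partner, `CC(C)C[S+:4](C)[CH3:7]`. Its centre is S4, which wears the plus sign and holds three carbon groups: an isobutyl group and two methyl groups. One of those methyl carbons is C7. Keep it in view from now on.

Now compare the two sides of the arrow. On the right you find `CC[S:2][CH3:7]`, where S2 holds its ethyl group and C7, and `C[S:4]CC(C)C`, where S4 keeps the isobutyl group and the other methyl group. You can name the changes from that alone: S2-C7 forms and C7-S4 breaks, so C7 passes from S4 to S2. Two bonds change, one new and one lost, and every other bond in the drawing stands on both sides of the arrow.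

Two conventions before you see any numbers. Energies are given in electronic energy at B3LYP-D3(BJ)/ma-def2-SVP (with p functions on hydrogen) in a conductor-like polarizable continuum model of acetonitrile and a barrier is counted from the complex of the two partners, unless something else is named; the geometries were optimised in that medium too. For the bonds, the charges are IAO charges and the bond orders are of Wiberg's kind, in the IAO basis.

Now for the path itself. The path has a single stage. Where does the transition state lie? 41% of the stretch of the path in which the bonds change lies before the transition state. Judged by how far the bond changes have come at the transition state, 42% on average (under 40% early, over 60% late), the transition state is central; the per cent of the stretch says where it lies on the way, which is another measure. And how do the two bonds at C7 stand there? Once 41% of the stretch of the path in which the bonds change lies behind, the electronic energy at B3LYP-D3(BJ)/ma-def2-SVP (with p functions on hydrogen) in a conductor-like polarizable continuum model of acetonitrile has come to 15.0 kcal/mol above the complex of the two partners; S2-C7 measures 2.57 Å (bond order 0.40), C7-S4 measures 2.23 Å (0.54).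

How high is the barrier, then? The calculation finds a barrier of 15.0 kcal/mol at B3LYP-D3(BJ)/ma-def2-SVP (with p functions on hydrogen) in a conductor-like polarizable continuum model of acetonitrile, in electronic energy, above the complex of the two partners. Beside it stands a barrier of 20.9 kcal/mol at ωB97M-V/def2-TZVP//B3LYP-D3(BJ)/ma-def2-SVP (with p functions on hydrogen) in a conductor-like polarizable continuum model of acetonitrile, in electronic energy, above the complex of the two partners.

Take S2-C7 and C7-S4 once more. What has become of them further along? Once 76% of the stretch of the path in which the bonds change lies behind, the electronic energy at B3LYP-D3(BJ)/ma-def2-SVP (with p functions on hydrogen) in a conductor-like polarizable continuum model of acetonitrile has come to 1.4 kcal/mol above the complex of the two partners; S2-C7 measures 2.20 Å (bond order 0.83), C7-S4 measures 2.59 Å (0.14). Mind you, the point at 76% of that stretch is not the path's end: its energy stands 27.3 kcal/mol above the minimum at the product end of the path. The step has a -25.9 kcal/mol reaction energy at B3LYP-D3(BJ)/ma-def2-SVP (with p functions on hydrogen) in a conductor-like polarizable continuum model of acetonitrile, in electronic energy, between the minima at the two ends of the path.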